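`C/[N:9]=[N+:8](\C)[N-:3]C(=O)C(F)(F)F.[CH:5]#[CH:2]>>C[N:9]1[N:8](C)[N:3](C(=O)C(F)(F)F)[CH:2]=[CH:5]1`

`CN(C)C(=O)[N-:3]/[N+:8](C)=[N:9]/C.[CH:5]#[CH:2]>>CN(C)C(=O)[N:3]1[N:8](C)[N:9](C)[CH:5]=[CH:2]1`

One class holds both reactions shown: taken from left to right as drawn, either one is a 1,3-dipolar cycloaddition of an azimine to an alkyne.

In both the trifluoroacetyl member and the dimethylcarbamoyl member, the left-hand side holds the same alkyne, with C5 triple-bonded to C2, and an open chain of three nitrogen atoms, N9, N8 and N3, with a methyl group on N9 and another on N8. As drawn, N9 is double-bonded to N8, N8 carries a positive formal charge and N3 a negative one. The right-hand side of each reaction holds one molecule: a five-membered ring of N9, N8, N3, C2 and C5, with no formal charges. Two bonds stand on the right-hand side alone: N9-C5 and N3-C2 form. N9-N8 drops to a single bond, and C5-C2 is a double bond in the ring, where the left-hand side has a triple bond. The two members differ in the group on N3: a trifluoroacetyl group in the trifluoroacetyl member, a dimethylcarbamoyl group in the dimethylcarbamoyl member. On both sides of each reaction, the carbonyl carbon of that group is bonded directly to N3, so the changed group sits on an atom whose bonds change.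

For both members the reaction energy is taken between the separate, relaxed molecules of the two sides, right-hand side less left-hand side; lower means further towards the negative; at 1.0 kcal/mol or less apart, two reaction energies are too close to call; the four numbers rest on the structures optimised at B3LYP-D3(BJ)/def2-SVP, on which the harmonic frequencies are computed at the same level; the level B3LYP-D3(BJ)/def2-SVP and the gas phase are common to the four reaction energies; free energy is meant at 298.15 K, with each molecule as an ideal gas at 1 atm; two molecules end as one in both reactions: translation and rotation are given up for vibration, a loss of entropy that the free energy counts and the electronic energy does not. In electronic energy the trifluoroacetyl member shows a reaction energy of -64.6 kcal/mol, the dimethylcarbamoyl member one of -59.1 kcal/mol: a difference of 5.5 kcal/mol, and the trifluoroacetyl member lies lower. In free energy, -48.2 kcal/mol is computed as the reaction energy of the trifluoroacetyl member, -42.9 kcal/mol as that of the dimethylcarbamoyl member; the two differ by 5.3 kcal/mol, with the trifluoroacetyl member the lower. Run the dimethylcarbamoyl member's reaction forwards and the trifluoroacetyl member's backwards, on paper: the energy of that exchange is the dimethylcarbamoyl member's reaction energy less the trifluoroacetyl member's. The trifluoroacetyl member's reaction energy shifts by +16.4 kcal/mol between electronic energy and free energy; the dimethylcarbamoyl member's shifts by +16.2 kcal/mol; that takes the difference from +5.5 kcal/mol to +5.3 kcal/mol: a change of 0.2 kcal/mol. In this class, where 570 pairs of 377 reactions are counted, one reaction energy shifts by 17.1 kcal/mol and a pair's difference by 0.7 kcal/mol (median sizes); in eight pairs out of ten the difference changes by 1.3 kcal/mol at most; a lower member is named in electronic energy in 447 pairs; in free energy that member stays lower in 418, gives way in 1, and the call is too close in 28; this pair is part of that count. For a pair of the class that was not counted, carry the difference in electronic energy over unchanged; eight times out of ten the difference in free energy lies within 1.3 kcal/mol of that; the ranking is kept in 418 of 447 ranked pairs; for a single reaction energy the median shift is 17.1 kcal/mol, two times the difference's 0.7 kcal/mol or more; the counts compare one setting with the other and give no verdict on the harmonic treatment. Held against that rule, this pair's difference changes by 0.2 kcal/mol, within the rule's 1.3 kcal/mol; the trifluoroacetyl member stays the lower member, in electronic energy and in free energy.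

How often such an estimate holds was counted on some computed cases of the class; for further cases it may hold less often.

On the same geometries the more reliable ωB97M-V/def2-TZVP gives electronic reaction energies of -61.0 kcal/mol for the trifluoroacetyl member and -59.1 kcal/mol for the dimethylcarbamoyl member.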